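In `C[C:2]#[N+:7][N-:5][C:1](c1cccnc1)=[O:3]>>C[c:2]1[n:7][n:5][c:1](-c2cccnc2)[o:3]1` one bond has to be made, C2-O3, and no bond between the reacting atoms has to be broken; C2-N7, C1-O3 and N5-C1 remain in place and change their order. The step drawn here, read from left to right, is a ring closure of an N-acyl nitrile imine to a 1,3,4-oxadiazole. The reactant `C[C:2]#[N+:7][N-:5][C:1](=[O:3])c1cccnc1` holds the reacting atoms in an open chain of five, in the sequence C2, N7, N5, C1, O3. C2 carries a methyl group and is joined to N7 by a triple bond. N7 bears a formal positive charge and its neighbour N5 a formal negative charge, so the molecule is neutral overall, with the two charges on adjacent atoms. N5 carries no hydrogen and is linked by single bonds to N7 and to C1. C1 is a carbonyl carbon: it has a double bond to O3 and a single bond to a pyridine ring. That ring is attached through a carbon separated from the pyridine nitrogen by one ring carbon, and none of its bonds changes. C2 and O3 stand at the two ends of the chain and are unbonded in the reactant. The product `C[c:2]1[n:7][n:5][c:1](-c2cccnc2)[o:3]1` has a new five-membered ring, closed by C2-O3, and no atom in it bears a formal charge. Written with alternating bonds, that ring has a double bond at C2-N7, where the reactant has a triple bond. C1-O3 drops to a single bond, and N5-C1 rises to a double bond. The methyl group stays on C2 and the pyridine ring on C1. Barriers from the reactant at its lowest located minimum, in electronic energy, in the gas phase, on geometries optimised at B3LYP-D3(BJ)/def2-SVP. At B3LYP-D3(BJ)/def2-SVP this step's barrier is 7.0 kcal/mol, at ωB97M-V/def2-TZVP 5.1 kcal/mol: a move by -1.9 kcal/mol. Of its class 97 steps are computed alike: for them that move has a median of -1.6 kcal/mol, and eight of ten lie between -2.3 kcal/mol and -1.4 kcal/mol: this step lies inside that span. What to allow for on a next step of this class computed alike: 0.7 kcal/mol around the barrier at B3LYP-D3(BJ)/def2-SVP with the class's median added, as in eight of ten or more of these steps. For this step too the sum came within the allowance: 5.4 kcal/mol, 0.3 kcal/mol from its barrier at ωB97M-V/def2-TZVP; taken as it is, the barrier at B3LYP-D3(BJ)/def2-SVP misses that at ωB97M-V/def2-TZVP by 1.9 kcal/mol; this step is one of the 97 steps counted.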